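`Cl/[CH:5]=[CH:9]/[CH:8]=[CH2:4].CO/[CH:2]=[CH:7]/C=O`

Start with the ring of atoms in which the bonds change: C2, C7, C4, C8, C9 and C5. At the saddle point these six reacting atoms make up the ring, and its shape is exo, with the aldehyde group s-cis to the C7-C2 double bond. Who brings what? The chlorodiene `Cl/[CH:5]=[CH:9]/[CH:8]=[CH2:4]` brings C5, C9, C8 and C4, with the chlorine on C5. The alkene `CO/[CH:2]=[CH:7]/C=O` brings C2, which bears the methoxy group, and C7, which bears the aldehyde group. The whole change is `Cl/[CH:5]=[CH:9]/[CH:8]=[CH2:4].CO/[CH:2]=[CH:7]/C=O>>CO[C@@H:2]1[C@H:5](Cl)[CH:9]=[CH:8][CH2:4][C@H:7]1C=O`.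

Now read the bonds off the drawing. C4-C7 forms and C5-C2 forms, and these two new bonds close the cyclohexene `CO[C@@H:2]1[C@H:5](Cl)[CH:9]=[CH:8][CH2:4][C@H:7]1C=O`. C8-C9 rises to a double bond. C4-C8 drops to a single bond, C9-C5 drops to a single bond, and C7-C2 drops to a single bond.

You now want an energy, and an energy needs a convention. For everything that comes next, barriers are counted from the separated molecules; unless something else is named they are given in electronic energy, in the gas phase, at B3LYP-D3(BJ)/def2-SVP. The saddle point and the minima on both sides were optimised at that level, and every other level is a single point on those structures.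

Two questions are open. What does a change of level do to the barrier of this step? And how high is the barrier at each level?

Take the shifts before the barriers, one name after another. What does the dispersion term contribute? Here at B3LYP-D3(BJ)/def2-SVP, in electronic energy, the D3(BJ) dispersion term lowers the barrier, counted from the separated molecules, by 11.5 kcal/mol. What about the same functional name with the Pople basis set? In the calculation, going from B3LYP-D3(BJ)/def2-SVP to B3LYP/6-31G(d)//B3LYP-D3(BJ)/def2-SVP, in electronic energy in the gas phase, raises the barrier, counted from the separated molecules, by 10.9 kcal/mol (this shift includes the effect of dropping the dispersion correction). Now turn to a different functional with a triple-zeta basis set, where going from B3LYP-D3(BJ)/def2-SVP to M06-2X/def2-TZVP//B3LYP-D3(BJ)/def2-SVP, in electronic energy in the gas phase, raises the barrier, counted from the separated molecules, by 5.8 kcal/mol. One level remains, and for it going from B3LYP-D3(BJ)/def2-SVP to PBE0-D3(BJ)/def2-TZVP//B3LYP-D3(BJ)/def2-SVP, in electronic energy in the gas phase, raises the barrier, counted from the separated molecules, by 1.7 kcal/mol.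

With the shifts in your notes you can ask for the heights themselves. How high does this one saddle point stand at each of the six levels? Computed throughout, keeping the structures of the saddle point and of the minima on both sides as B3LYP-D3(BJ)/def2-SVP gave them, the barrier in electronic energy above the separated molecules in the gas phase is 19.1 kcal/mol at B3LYP-D3(BJ)/def2-SVP, 29.9 kcal/mol at B3LYP/6-31G(d), 30.5 kcal/mol at B3LYP/def2-SVP, 20.1 kcal/mol at M06-2X/6-31G(d), 24.8 kcal/mol at M06-2X/def2-TZVP and 20.8 kcal/mol at PBE0-D3(BJ)/def2-TZVP.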